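On first seeing the two structures, the forecaster thought of a cycloaddition in which both new sigma bonds would close within one transition state. Let us follow that thought, and then let the calculation speak.

Look at what is drawn. Partner A is `N#C[C:5]#[N+:7][O-:4]`, which bears O4, C5 and N7, and partner B is `O=C/[CH:2]=[CH:9]/Cl`, which bears C2 and C9. In the product, `N#C[C:5]1=[N:7][O:4][C@H:9](Cl)[C@H:2]1C=O`, these five labelled atoms make up a five-membered ring. C5-C2 forms and O4-C9 forms. C5 carries a cyano group, C2 carries the aldehyde group, and C9 carries the chlorine.

How high would the barrier be? The forecaster reasoned that the cyano group would pull electron density out of one partner. It reasoned that the aldehyde group would do the same to the other partner. The forecaster argued that two such partners should have a weaker frontier-orbital match, so it expected a barrier in the middle of the usual range for additions of this kind.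

And the two forming bonds? The forecaster thought that C5 would carry the larger unoccupied-orbital coefficient, and it thought that the alkene would be polarised toward C2. The carbon-carbon contact was therefore expected to be the shorter of the two at the saddle point. The forecaster judged that the chlorine on C9 would add reluctance at the oxygen end.

Where along the path would the saddle point sit? The forecaster assumed a middling barrier and a limited release of energy on ring closure, so it expected a central transition state with both bonds partly made.

Now to the optimised structures. What kind of path is it? Here the path has a single stage, and the reacting atoms form a ring of five atoms at the saddle point, with the aldehyde carbonyl group turned s-cis to the reacting double bond beside it. The motion across the top belongs to a single imaginary frequency of 422i cm-1.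

Start with geometry, you will want the carbon-carbon contact. The optimised saddle point has C5-C2 at 2.20 Å at the transition state. On that distance, the forecast of 2.18 Å for C5-C2 came out 0.02 Å too short, which counts as a hit. For scale, the finished ring shows C5-C2 at 1.51 Å at the product end of the path.

What about the oxygen end? There the calculation finds O4-C9 at 2.30 Å at the transition state. The forecast of 2.32 Å for O4-C9 came out 0.02 Å too long, which counts as a hit. The closed ring has O4-C9 at 1.42 Å at the product end of the path.

Next, the energy. A word on conventions before any value: energies are given in electronic energy at ωB97M-V/def2-TZVP//B3LYP-D3(BJ)/def2-SVP in the gas phase, unless something else is named, and a barrier is counted from the complex of the two partners. The climb can be taken apart into what it costs to bend each partner and what they get back from each other: the 21.1 kcal/mol of electronic energy to distort partner A, the 4.9 kcal/mol of electronic energy to distort partner B and the electronic interaction energy of -14.4 kcal/mol between them add up to the barrier of 11.6 kcal/mol in electronic energy above the separated molecules at B3LYP-D3(BJ)/def2-SVP in the gas phase. You see where the cost lies, because the electronic distortion energy of partner B at B3LYP-D3(BJ)/def2-SVP in the gas phase, 4.9 kcal/mol, is smaller than that of partner A, 21.1 kcal/mol. Now for the barrier that you were asked about. The computation yields a barrier in electronic energy above the complex of the two partners at ωB97M-V/def2-TZVP//B3LYP-D3(BJ)/def2-SVP in the gas phase that comes to 18.6 kcal/mol. As for the height, the blind forecast of 12.0 kcal/mol for the barrier in electronic energy above the complex of the two partners at ωB97M-V/def2-TZVP//B3LYP-D3(BJ)/def2-SVP in the gas phase came out 6.6 kcal/mol too low. The other end of the path lies at a reaction energy in electronic energy between the minima at the two ends of the path at ωB97M-V/def2-TZVP//B3LYP-D3(BJ)/def2-SVP in the gas phase that comes to -44.0 kcal/mol. At this level, the release of energy is larger than the limited one that the forecaster assumed.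

How far have the bonds come at the top? One more convention: bond orders are Wiberg bond orders in the IAO basis and charges are IAO charges, at B3LYP-D3(BJ)/def2-SVP. By that count C5-C2 has made 30% of its change in bond order at the transition state, and O4-C9 has made 23% of its change in bond order. The alkene bond shows a bond order of 1.52 for C2-C9. For the pair, on average the two forming bonds stand at 27% of their change in bond order. Concerning the place of the saddle point along the path, the blind forecast that the transition state would be central does not hold: the transition state is early.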